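`C[CH:4](C)[CH2:6][NH:3][CH2:7]N`

The reactant carries a primary amino group on C7, and C7 is joined to the nitrogen N3. On the other side of N3 stands the methylene carbon C6, which is bonded to C4, and C4 bears two methyl groups. The step as drawn is `C[CH:4](C)[CH2:6][NH:3][CH2:7]N>>N/[CH:7]=[NH+:3]/[CH2-:6].C[CH2:4]C`. C4-C6 breaks, C7-H7 breaks and C4-H7 forms, and the reacting atoms make up a ring of five atoms at the transition state. In the drawn fragment a double bond joins C7 to N3, with a positive formal charge on N3 and a negative one on C6; the other fragment is propane.

The forecaster reasoned that the lone pairs on both nitrogens would push H7 off C7 as a hydride. The forecaster argued that the electron pair of C4-C6 would stay on C6 and that C4 would acquire cation character stabilised by its two methyl groups. It expected C4 to accept the hydride. The forecaster reasoned that the path would begin with stretching of C4-C6 and that C7-H7 would lengthen as the hydride started to move. It judged that C4-H7 would form only late, once C4 was sufficiently electron poor and close. The forecaster concluded that the path would run in two stages. It pictured carbon-carbon cleavage with the onset of hydride departure, then the arrival of the hydrogen. The forecaster reasoned that a product so much higher in energy than the reactant would make the transition state late. The forecaster judged that the barrier would reflect two broken bonds with only partial compensation from the new bonds, plus the charge separation.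

The level is B3LYP-D3(BJ)/def2-SVP in the gas phase and the energies are given in electronic energy, unless something else is named; a barrier is counted from the minimum at the reactant end of the path. By bond order is meant the Wiberg bond order in the IAO basis, by charge the IAO charge. The bonds to watch are those around H7 and C6. 4% into the stretch of the path in which the bonds change, the electronic energy at B3LYP-D3(BJ)/def2-SVP in the gas phase stands at 38.2 kcal/mol above the minimum at the reactant end of the path; C4-H7 is 2.14 Å long (bond order 0.02), C4-C6 is 1.99 Å long (0.84), C7-H7 is 1.09 Å long (0.92).

How do the bonds change along the path? The blind forecast that the path would run in two stages does not hold: along the path the bonds change in one stage. For the two bonds that break, C4-C6 is half changed at 66% of the stretch of the path in which the bonds change, and C7-H7 is half changed at 74% of that stretch. C4-H7 is half changed at 74% of that stretch. On the two bonds at H7, the blind forecast that C7-H7 would change before C4-H7 along the path stays open: the calculation does not settle it.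

Where does the transition state lie? The transition state lies at 72% of the stretch of the path in which the bonds change. At the transition state, C4-C6 is further along than C7-H7. Its position: the blind forecast that the transition state would be late does not hold: judged by how far the bond changes have come, the transition state is central. The climb comes out as a barrier of 79.5 kcal/mol in electronic energy above the minimum at the reactant end of the path at B3LYP-D3(BJ)/def2-SVP in the gas phase. Beside it stands a barrier of 88.3 kcal/mol in electronic energy above the minimum at the reactant end of the path at ωB97M-V/def2-TZVP//B3LYP-D3(BJ)/def2-SVP in the gas phase. The blind forecast of 70.0 kcal/mol for the barrier in electronic energy above the minimum at the reactant end of the path at B3LYP-D3(BJ)/def2-SVP in the gas phase was 9.5 kcal/mol too low.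

Now C4-H7 is the bond to look at. 76% into the stretch of the path in which the bonds change, the electronic energy at B3LYP-D3(BJ)/def2-SVP in the gas phase stands at 77.4 kcal/mol above the minimum at the reactant end of the path; C4-H7 is 1.32 Å long (bond order 0.59), C4-C6 is 2.66 Å long (0.23), C7-H7 is 1.47 Å long (0.35). At 76% of that stretch the path is not yet at its end: the energy there lies 31.4 kcal/mol above the minimum at the product end of the path. The calculation gives a reaction energy of 46.0 kcal/mol in electronic energy between the minima at the two ends of the path at B3LYP-D3(BJ)/def2-SVP in the gas phase.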